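`Fc1c(F)c(F)c([C@H:3]2[CH2:6][C:4](c3ccccc3)=[N:5]2)c(F)c1F`

C6-C3 is the one bond that has to be broken, and no new pair of atoms has to be joined, as you can read from the reaction: `Fc1c(F)c(F)c([C@H:3]2[CH2:6][C:4](c3ccccc3)=[N:5]2)c(F)c1F>>Fc1c(F)c(F)c(/[CH:3]=[N:5]/[C:4](c2ccccc2)=[CH2:6])c(F)c1F`. The step drawn here, read from left to right, is a four-electron ring opening of a 1-azetine.

What does the reactant look like? It is a four-membered ring of three carbons and one nitrogen, with one double bond inside the ring. Walk round it with me: C3 is joined to C6, C6 to C4, C4 to N5, and N5 back to C3. The double bond of the ring is C4-N5.

What sits on these ring atoms? C3 carries one hydrogen and a pentafluorophenyl group, a benzene ring with fluorine on all five of its free positions. C3 is also a stereocentre, drawn with a defined configuration. C6 is a methylene carbon with two hydrogens and no other group. C4 carries a plain phenyl group. N5 has only its two ring neighbours, C3 and C4. So you have two different aryl groups in the ring's substituents, one on each side of N5, and the methylene carbon between C3 and C4.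

Which electrons have to move? Take two pairs, the one in C6-C3 and the one in the double bond of C4-N5, and push them round the ring. C6-C3 breaks. C6-C4 rises to a double bond. N5-C3 rises to a double bond. C4-N5 drops to a single bond.

What do you hold at the end? An open chain, with C3 at one end and C6 at the other, and N5 and C4 between them. C3 keeps its hydrogen and its pentafluorophenyl group and is double-bonded to N5. C4 keeps its phenyl group and is double-bonded to C6, which is now a terminal methylene. The single bond C4-N5 stands between the two double bonds. Outside the aryl rings, you count one double bond in the reactant and two in the product, and the stereocentre at C3 is gone.

A bond's progress is the share made of its change in Wiberg bond order from end to end of the path; the energies, electronic, in the gas phase, at B3LYP-D3(BJ)/def2-SVP, count from the minimum at the reactant end of the path. The step has a barrier of 29.9 kcal/mol and a reaction energy of -4.7 kcal/mol. At the saddle point C6-C3 measures 2.12 Å (bond order 0.55). There the breaking bond has come 46% of its way; in its class, 284 steps computed alike, the median is 46% and eight of ten lie between 44% and 50%: this step lies inside that span. These steps split at their median reaction energy, -6.2 kcal/mol: the more downhill half has its saddle points at a median of 45%, the other half at 47%: in this class the bonds have come less far at the saddle points of the more downhill steps; this step is of the less downhill half. Three classes, computed alike and ordered by their median reaction energies, each with that median and, behind it, the median of how far the bonds have come at its saddle points: 123 steps of the kind a 1,3-dipolar cycloaddition of an azomethine ylide to an alkyne: -67.2 kcal/mol, 21%; 54 steps of the kind a ring closure of an alpha-diazoimine to a 1,2,3-triazole: -22.4 kcal/mol, 20%; this step's own class, 284 steps: -6.2 kcal/mol, 46%. Within 4 points of the median of this step's class: there lie eight of ten or more of its steps, and so much a next step of the class has to allow for; less far the more downhill that next step is.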